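The bonds at stake are those of `C/[N+:3]([O-:9])=[CH:4]/C#N.C[C:2](C1CC1)=[S:8]>>C[N:3]1[O:9][C@@:2](C)(C2CC2)[S:8][C@H:4]1C#N`: C4-S8 and O9-C2 have to be made, and C4-N3 and S8-C2 each drop to a single bond. The step drawn here, read from left to right, is a 1,3-dipolar cycloaddition of a nitrone to a thiocarbonyl group. On the left, N3 carries a methyl group, the formal positive charge and O9, which holds the formal negative charge; C4, doubly bonded to N3, carries the cyano group and one hydrogen. In the partner, C2 carries a methyl group and a cyclopropyl group and is doubly bonded to S8. On the right, the atoms N3, O9, C2, S8 and C4 make up a five-membered ring, in which C2 bears O9 and S8, and C4 bears S8 and N3. The methyl group stays on N3, the cyano group stays on C4, and C2 keeps its methyl and cyclopropyl groups, so C2 and C4 are both stereocentres as drawn. At the transition state the reacting atoms form a ring of five atoms, in the endo form, with the methyl group on C2 pointing to the side of N3, the dipole's middle atom.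

The drawing leaves open how high the climb is, where along the path the transition state stands, and in what order the two new bonds appear. On terms, by bond order is meant the Wiberg bond order in the IAO basis, by charge the IAO charge. For the profile, what follows is electronic energy at B3LYP-D3(BJ)/def2-SVP in the gas phase, with each barrier counted from the complex of the two partners, wherever nothing else is named.

The distances to watch are C4-S8 and O9-C2: once 2% of the stretch of the path in which the bonds change lies behind, the electronic energy at B3LYP-D3(BJ)/def2-SVP in the gas phase has come to 3.8 kcal/mol above the complex of the two partners; C4-S8 measures 2.96 Å (bond order 0.05), O9-C2 measures 2.57 Å (0.06). Where does the transition state lie? The transition state lies at 54% of the stretch of the path in which the bonds change. How far have the forming bonds come by then? The two forming bonds have made 41% of their change in bond order at the transition state, on average: by that measure (under 40% early, over 60% late) it is central; where it lies on the way, in per cent of the stretch, is another measure. Which of the two, O9-C2 or C4-S8, has come further there? At the transition state, O9-C2 and C4-S8 are about equally far along. The height of this saddle point comes out as a 10.8 kcal/mol barrier above the complex of the two partners, in electronic energy at B3LYP-D3(BJ)/def2-SVP in the gas phase. Beside it stands a 12.0 kcal/mol barrier above the complex of the two partners, in electronic energy at ωB97M-V/def2-TZVP//B3LYP-D3(BJ)/def2-SVP in the gas phase.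

Do O9-C2 and C4-S8 change together or one after the other along the path? Along the path O9-C2 and C4-S8 change together. Taken bond by bond, O9-C2 has made half of its change by 59% of the stretch of the path in which the bonds change, and C4-S8 has made half of its change by 62% of that stretch. The path runs in one stage.

Then, for the same pairs C4 with S8 and O9 with C2, once 98% of the stretch of the path in which the bonds change lies behind, the electronic energy at B3LYP-D3(BJ)/def2-SVP in the gas phase has come to 4.3 kcal/mol below the complex of the two partners; C4-S8 measures 1.97 Å (bond order 0.84), O9-C2 measures 1.50 Å (0.86). At 98% of that stretch the path is not yet at its end: the energy there lies 3.2 kcal/mol above the minimum at the product end of the path. For the whole step, the calculation gives a -7.5 kcal/mol reaction energy between the minima at the two ends of the path, in electronic energy at B3LYP-D3(BJ)/def2-SVP in the gas phase.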